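`C[C:1]1=[CH:2][CH:4]2C(C[C:6]2=O)C1`

The bonds that change in this rearrangement lie within a ring of four reacting atoms at the saddle point: C1, C2, C4 and C6. In the reactant `C[C:1]1=[CH:2][CH:4]2C(C[C:6]2=O)C1`, the carbonyl carbon C6 is bonded to C4, which is the allylic neighbour of the C1-C2 double bond, and C1 carries the methyl group. In the product `C[C:1]12CC(C[C:6]1=O)[CH:4]=[CH:2]2`, C6 is bonded to C1, and the double bond stands between C2 and C4. Read from the drawn structures, C6-C4 breaks and C1-C6 forms, while C1-C2 drops to a single bond and C2-C4 rises to a double bond. The acyl carbon thus passes from one end of a three-carbon allyl unit to the other. The four-membered ketone ring of the starting bicycle is lost, and a bridged bicycle with a quaternary, methyl-bearing carbon next to the carbonyl group takes its place.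

The saddle point and the minima on both sides of it were optimised at B3LYP-D3(BJ)/def2-SVP; every other level treated below is a single point on those structures. Two questions are open for this case. How high is the barrier of such a shift of an acyl carbon? And by how much does the number differ when the same structures are evaluated at another level? Before any value is quoted, the convention has to be fixed: energies are given in electronic energy at B3LYP-D3(BJ)/def2-SVP in the gas phase, unless something else is named, and a barrier is counted from the minimum at the reactant end of the path.

The shifts are taken in turn, beginning with the level that carries the same basis set. As computed, going from B3LYP-D3(BJ)/def2-SVP to B3LYP/def2-SVP//B3LYP-D3(BJ)/def2-SVP, in electronic energy in the gas phase, raises the barrier, counted from the minimum at the reactant end of the path, by 1.1 kcal/mol. For the second level, going from B3LYP-D3(BJ)/def2-SVP to M06-2X/def2-TZVP//B3LYP-D3(BJ)/def2-SVP, in electronic energy in the gas phase, raises the barrier, counted from the minimum at the reactant end of the path, by 1.6 kcal/mol. For the third, going from B3LYP-D3(BJ)/def2-SVP to ωB97M-V/def2-TZVP//B3LYP-D3(BJ)/def2-SVP, in electronic energy in the gas phase, raises the barrier, counted from the minimum at the reactant end of the path, by 3.4 kcal/mol.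

The barriers themselves can then be set out in the same order of levels: keeping the structures of the saddle point and of the minima on both sides as B3LYP-D3(BJ)/def2-SVP gave them, the barrier in electronic energy above the minimum at the reactant end of the path in the gas phase is 49.0 kcal/mol at B3LYP-D3(BJ)/def2-SVP, 50.1 kcal/mol at B3LYP/def2-SVP, 50.6 kcal/mol at M06-2X/def2-TZVP and 52.4 kcal/mol at ωB97M-V/def2-TZVP.

What remains is the energy balance between the two bicycles, taken here at two of the levels only. The geometry's own level yields a -5.4 kcal/mol reaction energy in electronic energy between the minima at the two ends of the path at B3LYP-D3(BJ)/def2-SVP in the gas phase. The last level of the series yields a -7.0 kcal/mol reaction energy in electronic energy between the minima at the two ends of the path at ωB97M-V/def2-TZVP//B3LYP-D3(BJ)/def2-SVP in the gas phase.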